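`CC(=O)/[CH:7]=[N+:4](\C)[CH2-:2].FC(F)(F)[CH:9]=[CH2:3]`

Let us look at what is on the board. The azomethine ylide `[CH2-:2]/[N+:4](C)=[CH:7]/C(C)=O` is common to both reactions: C7 carries the acetyl group, N4 bears a methyl group and links C7 to C2, and C2 is a plain methylene end. The alkene has an unsubstituted end, C3, and a substituted end, C9. On C9 we put a trifluoromethyl group in `[CH2:3]=[CH:9]C(F)(F)F` and a cyanomethyl group in `[CH2:3]=[CH:9]CC#N`. That is the one change. C7-C9 and C2-C3 form in this step, and C9-C3 and C7-N4 drop to single bonds. The varied group sits directly on an atom that gains a bond.

From these structures the forecaster reasoned that the ylide would push electron density into the alkene. It reasoned that the substituent on C9 would have to accept the negative character building up there. The cyano group should withdraw only inductively through its methylene. The three fluorines should pull much harder from the carbon bonded to C9, and they should lower the acceptor orbital of the alkene. The forecaster expected the trifluoromethyl member to have the lower barrier, and it guessed a size for the gap.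

Unless something else is named, an energy here is an electronic energy at ωB97M-V/def2-TZVP on geometries from B3LYP-D3(BJ)/def2-SVP in the gas phase, and a barrier is counted from the separated molecules. On the direction of the effect, the blind forecast that the trifluoromethyl member would have the lower barrier holds: the barrier in electronic energy above the separated molecules at ωB97M-V/def2-TZVP//B3LYP-D3(BJ)/def2-SVP in the gas phase for the trifluoromethyl member, -0.5 kcal/mol, is lower than that for the cyanomethyl member, 1.2 kcal/mol. The blind forecast of 2.0 kcal/mol for the gap by which the trifluoromethyl member would lie below the other, both barriers taken in electronic energy above the separated molecules at ωB97M-V/def2-TZVP//B3LYP-D3(BJ)/def2-SVP in the gas phase, came out 0.3 kcal/mol too large, which counts as a hit. From one member to the other, the barrier in electronic energy above the separated molecules at ωB97M-V/def2-TZVP//B3LYP-D3(BJ)/def2-SVP in the gas phase of the cyanomethyl member lies 1.7 kcal/mol above that of the trifluoromethyl member.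

Now we turn to the two saddle points. The group stands on C9, and we begin with the bond that this atom makes. C7-C9 at the transition state of the cyanomethyl member, 2.52 Å, is shorter than that bond at the transition state of the trifluoromethyl member, 2.62 Å. At the unsubstituted end of the alkene we read off C2-C3: C2-C3 at the transition state of the trifluoromethyl member, 2.27 Å, is longer than that bond at the transition state of the cyanomethyl member, 2.23 Å. Let us set the two bonds beside each other inside each member. C7-C9 at the transition state of the trifluoromethyl member, 2.62 Å, is longer than C2-C3, 2.27 Å, and C7-C9 at the transition state of the cyanomethyl member, 2.52 Å, is longer than C2-C3, 2.23 Å.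

How far have the forming bonds come? Bond orders are Wiberg bond orders in the IAO basis, at B3LYP-D3(BJ)/def2-SVP. The mean share of their change in bond order that the two forming bonds have made at the transition state of the trifluoromethyl member, 22%, is smaller than that at the transition state of the cyanomethyl member, 30%. The transition state is early in both members. How evenly do the two bonds share the change? The synchronicity at the transition state of the cyanomethyl member, 0.81, is larger than that at the transition state of the trifluoromethyl member, 0.74.

Where does the step end? We write the two products, `CC(=O)[C@@H]1[C@@H](C(F)(F)F)CCN1C` and `CC(=O)[C@@H]1[C@@H](CC#N)CCN1C`, beside their reactants. The reaction energy in electronic energy between the separate, relaxed molecules of the two sides at ωB97M-V/def2-TZVP//B3LYP-D3(BJ)/def2-SVP in the gas phase for the trifluoromethyl member, -63.2 kcal/mol, and that for the cyanomethyl member, -63.1 kcal/mol, are about the same.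

Does the C7-C9 distance at the transition state go along with the barrier here?

In this pair the lower barrier in electronic energy above the separated molecules at ωB97M-V/def2-TZVP//B3LYP-D3(BJ)/def2-SVP in the gas phase goes with the longer C7-C9 distance at the transition state.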